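`CCC[C:8](=[CH2:6])[CH2:3][O:1][C:4](OC)=[S:5]`

Notes to self, read off the drawing: in the reactant, C4 carries a methoxy group, a double bond to S5 and a single bond to O1, and O1 is tied through the methylene C3 to C8, which holds a propyl chain and a double bond to the methylene end C6. The step as drawn: `CCC[C:8](=[CH2:6])[CH2:3][O:1][C:4](OC)=[S:5]>>CCC[C:8]([CH2:6][S:5][C:4](OC)=[O:1])=[CH2:3]`. As drawn, from left to right, this step is a [3,3] rearrangement of an O-allylic thiono compound to the S-allylic thiolo compound, drawn as one step. On the product side, C4 carries a double bond to O1 and a single bond to S5, S5 is tied to the methylene C6, and C6 sits on C8, whose double bond runs to the methylene end C3. New on the product side is S5-C6, a carbon-sulfur single bond. Gone is O1-C3. C4-O1 rises to a double bond and S5-C4 drops to a single bond. In the three-carbon unit, C3-C8 rises to a double bond and C8-C6 drops to a single bond. S5 is terminal in the reactant, bonded to C4 alone, and O1 is terminal in the product, bonded to C4 alone. C3 and C6 each bear two hydrogens, and the propyl chain stands on the middle carbon, C8. The energies are electronic, in the gas phase; each reaction energy is taken between the reactant and the product, each at its lowest located minimum; both levels are run on one set of geometries, from B3LYP-D3(BJ)/def2-SVP. The reaction energy of this step is -15.0 kcal/mol at B3LYP-D3(BJ)/def2-SVP, -17.4 kcal/mol at B3LYP-D3(BJ)/def2-TZVP: the reaction energy shifts by -2.4 kcal/mol. Among the 367 steps counted for this class, the shift has its median at -2.3 kcal/mol; -2.7 kcal/mol to -1.8 kcal/mol holds eight of ten; among those counted, this step lies inside that span. Given a further step of the class, take 2.3 kcal/mol off its reaction energy at B3LYP-D3(BJ)/def2-SVP to estimate the one at B3LYP-D3(BJ)/def2-TZVP, allowing 0.5 kcal/mol, as far as that span reaches from the median; what the margin covers is the shift's spread among the counted steps, not the error of either level. For this step the rule yields -15.0 kcal/mol less 2.3 kcal/mol, that is -17.3 kcal/mol; the value computed at B3LYP-D3(BJ)/def2-TZVP is -17.4 kcal/mol; the two values lie 0.1 kcal/mol apart, inside the margin; the rule aside, 2.4 kcal/mol separates the value at B3LYP-D3(BJ)/def2-SVP from the value at B3LYP-D3(BJ)/def2-TZVP.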